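Note to self, the bonds to make and break in `CC(=O)[C:8]1([N+:5](=[O:3])[O-:2])CCCC[CH2:1]1>>CC(=O)[C:8]1=[CH:1]CCCC1.[N:5](=[O:3])[OH:2]`: H1-O2 forms, H1-C1 breaks and C8-N5 breaks. Reading the drawing: C8 is a ring carbon carrying the carbonyl group and the nitro group, whose nitrogen is N5 and whose oxygens are O2 and O3. C1 is the ring neighbour of C8, and it hands H1 over to O2. So the nitro group leaves C8 and collects a hydrogen from next door, and C1-C8 rises to a double bond. The ring holds six carbons on both sides of the arrow. The products are `CC(=O)C1=CCCCC1` and `O=NO`.

As drawn, from left to right, this step is a five-centre loss of nitrous acid from a nitroalkane.

The transition state is s-cis, the oxygen of the carbonyl group on C8 lying on the same side of its bond to C8 as the forming double bond C1-C8.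

What I want pinned down for later is what "the barrier" of this one saddle point means. How high is the climb? Counted from where? How far does the number move when the energy method changes on the same geometries? And what happens when a solvent model comes in?

For these notes, here the level is ωB97M-V/def2-TZVP//B3LYP-D3(BJ)/def2-SVP in the gas phase, energies are told in electronic energy and a barrier is measured from the reactant at its lowest located minimum, save where something else is named. In the calculation the step has to clear a barrier of 46.5 kcal/mol above the reactant at its lowest located minimum, in electronic energy at ωB97M-V/def2-TZVP//B3LYP-D3(BJ)/def2-SVP in the gas phase. One molecule goes in, so the count starts from that molecule. The path also has a minimum of its own at the reactant end, and that gives a second place to start. The second count comes to a barrier of 46.5 kcal/mol above the minimum at the reactant end of the path, in electronic energy at ωB97M-V/def2-TZVP//B3LYP-D3(BJ)/def2-SVP in the gas phase.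

Next the energy method, on unchanged geometries. On the geometries optimised at B3LYP-D3(BJ)/def2-SVP, the saddle point's and those of the minima on both sides, the barrier in electronic energy above the reactant at its lowest located minimum in the gas phase comes to 41.9 kcal/mol at B3LYP-D3(BJ)/def2-SVP, 43.6 kcal/mol at B3LYP-D3(BJ)/6-31G(d), 45.9 kcal/mol at ωB97X-D/6-311+G(d,p) and 46.5 kcal/mol at ωB97M-V/def2-TZVP. I also want the shifts against the geometry's own level. In electronic energy in the gas phase, the change from B3LYP-D3(BJ)/def2-SVP to B3LYP-D3(BJ)/6-31G(d)//B3LYP-D3(BJ)/def2-SVP raises the barrier, counted from the reactant at its lowest located minimum, by 1.7 kcal/mol. Likewise, in electronic energy in the gas phase, the change from B3LYP-D3(BJ)/def2-SVP to ωB97X-D/6-311+G(d,p)//B3LYP-D3(BJ)/def2-SVP raises the barrier, counted from the reactant at its lowest located minimum, by 4.0 kcal/mol.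

Last come the solvent models, two for each of two solvents. At B3LYP-D3(BJ)/def2-SVP, in electronic energy, a conductor-like polarizable continuum model of acetonitrile in place of the gas phase moves the barrier, counted from the reactant at its lowest located minimum, by 1.0 kcal/mol: the two values count as about the same. Swapping the model for that solvent, at B3LYP-D3(BJ)/def2-SVP, in electronic energy, the SMD (solvation model based on density) continuum model of acetonitrile in place of the gas phase moves the barrier, counted from the reactant at its lowest located minimum, by 0.7 kcal/mol: the two values count as about the same. Moving to the other solvent, at B3LYP-D3(BJ)/def2-SVP, in electronic energy, a conductor-like polarizable continuum model of toluene in place of the gas phase moves the barrier, counted from the reactant at its lowest located minimum, by 0.4 kcal/mol: the two values count as about the same. With its second model, at B3LYP-D3(BJ)/def2-SVP, in electronic energy, the SMD (solvation model based on density) continuum model of toluene in place of the gas phase moves the barrier, counted from the reactant at its lowest located minimum, by 0.4 kcal/mol: the two values count as about the same.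

Now where the step leads. The step has a reaction energy that comes to 14.9 kcal/mol between the minima at the two ends of the path, in electronic energy at B3LYP-D3(BJ)/def2-SVP in the gas phase. The step has a reaction energy that comes to 12.2 kcal/mol between the minima at the two ends of the path, in electronic energy at ωB97M-V/def2-TZVP//B3LYP-D3(BJ)/def2-SVP in the gas phase.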